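`[CH:8]#[N+:6][NH-:7].CC[C:9](C)=[CH2:3]`

Two bonds have to be made here: C8-C9 forms and N7-C3 forms, and nothing is broken outright. The partners are `[CH:8]#[N+:6][NH-:7]`, a chain of three heavy atoms with C8 at one end and N7 at the other, and the alkene `[CH2:3]=[C:9](C)CC`, whose C9 carries a methyl and an ethyl group while C3 is a plain methylene end. With labels the step reads `[CH:8]#[N+:6][NH-:7].CC[C:9](C)=[CH2:3]>>CC[C@:9]1(C)[CH:8]=[N:6][NH:7][CH2:3]1`. As drawn, C8-N6 drops to a double bond and C9-C3 drops to a single bond. The product `CC[C@:9]1(C)[CH:8]=[N:6][NH:7][CH2:3]1` is a five-membered ring in which C9 has become a carbon with four carbon neighbours. At the saddle point the reacting atoms form a ring of five atoms. The saddle point and the minima on both sides of it were optimised at B3LYP-D3(BJ)/def2-SVP, and every other level below is a single point on those structures.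

What I want to know as a chemist is plain. How high is the barrier of this ring closure, and how much energy does the ring closure set free? How far does each number depend on the level that a paper happens to quote?

A word on conventions: unless something else is named, an energy here is an electronic energy at B3LYP-D3(BJ)/def2-SVP in the gas phase, and a barrier is counted from the separated molecules. The geometry's own level gives an 8.2 kcal/mol barrier in electronic energy above the separated molecules at B3LYP-D3(BJ)/def2-SVP in the gas phase. Next in line stands a 12.9 kcal/mol barrier in electronic energy above the separated molecules at B3LYP/6-31G(d)//B3LYP-D3(BJ)/def2-SVP in the gas phase. With the same basis set I find a 6.7 kcal/mol barrier in electronic energy above the separated molecules at B3LYP-D3(BJ)/6-31G(d)//B3LYP-D3(BJ)/def2-SVP in the gas phase. Then comes a 7.9 kcal/mol barrier in electronic energy above the separated molecules at PBE0-D3(BJ)/def2-SVP//B3LYP-D3(BJ)/def2-SVP in the gas phase. The remaining level yields an 11.1 kcal/mol barrier in electronic energy above the separated molecules at ωB97X-D/6-311+G(d,p)//B3LYP-D3(BJ)/def2-SVP in the gas phase.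

Now the energy of the whole step. At the geometry's own level the ring closure has a reaction energy of -60.4 kcal/mol in electronic energy between the separate, relaxed molecules of the two sides at B3LYP-D3(BJ)/def2-SVP in the gas phase. The single points give a reaction energy of -55.6 kcal/mol in electronic energy between the separate, relaxed molecules of the two sides at B3LYP/6-31G(d)//B3LYP-D3(BJ)/def2-SVP in the gas phase and a reaction energy of -62.2 kcal/mol in electronic energy between the separate, relaxed molecules of the two sides at B3LYP-D3(BJ)/6-31G(d)//B3LYP-D3(BJ)/def2-SVP in the gas phase. The other two levels give a reaction energy of -69.5 kcal/mol in electronic energy between the separate, relaxed molecules of the two sides at PBE0-D3(BJ)/def2-SVP//B3LYP-D3(BJ)/def2-SVP in the gas phase and a reaction energy of -66.3 kcal/mol in electronic energy between the separate, relaxed molecules of the two sides at ωB97X-D/6-311+G(d,p)//B3LYP-D3(BJ)/def2-SVP in the gas phase.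

That leaves the shifts of the barrier, in the same order of levels. Going from B3LYP-D3(BJ)/def2-SVP to B3LYP/6-31G(d)//B3LYP-D3(BJ)/def2-SVP, in electronic energy in the gas phase, raises the barrier, counted from the separated molecules, by 4.7 kcal/mol. Going from B3LYP-D3(BJ)/def2-SVP to B3LYP-D3(BJ)/6-31G(d)//B3LYP-D3(BJ)/def2-SVP, in electronic energy in the gas phase, lowers the barrier, counted from the separated molecules, by 1.6 kcal/mol. Going from B3LYP-D3(BJ)/def2-SVP to PBE0-D3(BJ)/def2-SVP//B3LYP-D3(BJ)/def2-SVP, in electronic energy in the gas phase, moves the barrier, counted from the separated molecules, by 0.4 kcal/mol, which counts as about the same. Going from B3LYP-D3(BJ)/def2-SVP to ωB97X-D/6-311+G(d,p)//B3LYP-D3(BJ)/def2-SVP, in electronic energy in the gas phase, raises the barrier, counted from the separated molecules, by 2.9 kcal/mol.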